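`CC(=O)/[C:4](C)=[C:8](/[NH2:6])[CH3:5]`

Two carbons carry the double bond in this molecule: C4 bears an acetyl group and a methyl group, while C8 bears an amino group, whose nitrogen is N6, and the methyl group C5, and the reaction as drawn is `CC(=O)/[C:4](C)=[C:8](/[NH2:6])[CH3:5]>>CC(=O)[C:4](C)([C-:8]=[NH2+:6])[CH3:5]`. Sorted by what happens to the bonds, this step stands with steps that start from one molecule, from a public data set, recomputed at one level, in which likewise a carbon-carbon bond forms, a carbon-carbon bond breaks, a carbon-nitrogen single bond becomes a double bond and a carbon-carbon double bond becomes a single bond. In the steps of one class the same bonds change and the same ones share an atom; the members have at most 10 non-hydrogen atoms.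

The reactant `CC(=O)/[C:4](C)=[C:8](\[CH3:5])[NH2:6]` is an uncharged open-chain ketone with an amino group on its carbon-carbon double bond. As drawn, C4 has three carbon neighbours, and C8 has two carbon neighbours plus N6. The methyl group C5 changes places between these two neighbouring carbons, starting on C8 and ending on C4. The new bond C5-C4 forms and C5-C8 breaks in the same step. C4-C8 drops to a single bond, and C8-N6 rises to a double bond. At the saddle point, three of the four labelled atoms form a ring, and the remaining labelled atom lies outside it. The product `CC(=O)[C:4](C)([CH3:5])[C-:8]=[NH2+:6]` has the same atoms as the reactant. Its C4 now bears four carbon neighbours, among them two methyl groups. Its C8 bears two neighbours, C4 and N6, and a formal negative charge, and N6 bears a formal positive charge.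

In this class one molecule passes through the saddle point; level, geometries and harmonic frequencies: B3LYP-D3(BJ)/def2-SVP, gas phase; both barriers count from the minimum at the reactant end of the path. The energy that vibrations keep at absolute zero, the zero-point energy, differs between starting point and saddle point: that difference is added to the electronic barrier. For this step the calculation gives 78.1 kcal/mol in electronic energy and 75.7 kcal/mol with zero-point energy: its correction is -2.4 kcal/mol. Among 110 steps of this class the correction runs from -2.6 kcal/mol to -1.6 kcal/mol in four cases of five, with -2.0 kcal/mol as its median; the step told here lies inside that range. On a further step of the class take 2.0 kcal/mol off the electronic barrier and keep a margin of 0.6 kcal/mol: that held in at least four of five counted steps. Checked on this step itself: 76.1 kcal/mol from the rule, 75.7 kcal/mol from the calculation, a distance of 0.4 kcal/mol, inside the margin.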